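Which bonds have to change in `COC[CH2:3][OH:6].C/[N:2]=[CH:5]/C1OCCO1>>COC[CH:3]=[O:6].C[NH:2][CH2:5]C1OCCO1`? H3-C3 and O6-H6 break, while H3-C5 and H6-N2 form. C3-O6 rises to a double bond and C5-N2 drops to a single bond. The step drawn here, read from left to right, is an uncatalysed transfer of two hydrogens from an alcohol to an imine.

Before any figure can mean anything, a sceptic has to ask what it measures. How high is the saddle point between the two ends of this step, and high by what reckoning? Counted from where, in which kind of energy, with which method, in which medium? A number without those answers is of no use.

So a baseline comes first: what follows is electronic energy at ωB97M-V/def2-TZVP on geometries from B3LYP-D3(BJ)/def2-SVP in the gas phase, with each barrier counted from the separated molecules, wherever nothing else is named. On that baseline the step faces a barrier of 31.4 kcal/mol above the separated molecules, in electronic energy at ωB97M-V/def2-TZVP//B3LYP-D3(BJ)/def2-SVP in the gas phase.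

Now the kind of energy, one term at a time. What does the zero-point term do to that figure? The calculation finds a barrier of 29.1 kcal/mol above the separated molecules, in electronic energy with zero-point energy at ωB97M-V/def2-TZVP//B3LYP-D3(BJ)/def2-SVP in the gas phase. Where does enthalpy place the saddle point? It stands at a barrier of 28.7 kcal/mol above the separated molecules, in enthalpy at ωB97M-V/def2-TZVP//B3LYP-D3(BJ)/def2-SVP in the gas phase. And free energy? The step now faces a barrier of 41.5 kcal/mol above the separated molecules, in free energy (harmonic, 1 atm) at ωB97M-V/def2-TZVP//B3LYP-D3(BJ)/def2-SVP in the gas phase. A free energy also depends on how the low modes are handled, so that choice needs testing too. Their treatment after Grimme brings a barrier of 42.5 kcal/mol above the separated molecules, in free energy (low modes after Grimme, 1 atm) at ωB97M-V/def2-TZVP//B3LYP-D3(BJ)/def2-SVP in the gas phase.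

One convention remains open. The standard state of a free energy for dissolved species is the fixed reference concentration at which each species is taken to be present. With that convention, the harmonic treatment brings a barrier of 39.6 kcal/mol above the separated molecules, in free energy (harmonic, 1 M) at ωB97M-V/def2-TZVP//B3LYP-D3(BJ)/def2-SVP in the gas phase. The Grimme treatment brings a barrier of 40.6 kcal/mol above the separated molecules, in free energy (low modes after Grimme, 1 M) at ωB97M-V/def2-TZVP//B3LYP-D3(BJ)/def2-SVP in the gas phase.

Does the method matter as well, on unchanged geometries? With the saddle point and the minima on both sides kept as optimised at B3LYP-D3(BJ)/def2-SVP, the barrier in electronic energy above the separated molecules in the gas phase comes to 19.6 kcal/mol at B3LYP-D3(BJ)/def2-SVP, 26.6 kcal/mol at B3LYP-D3(BJ)/def2-TZVP, 27.5 kcal/mol at M06-2X/6-31G(d), 31.5 kcal/mol at M06-2X/def2-TZVP and 31.4 kcal/mol at ωB97M-V/def2-TZVP. Each change has to be checked against the geometry's own level. Taking them in turn, in electronic energy in the gas phase, the change from B3LYP-D3(BJ)/def2-SVP to B3LYP-D3(BJ)/def2-TZVP//B3LYP-D3(BJ)/def2-SVP raises the barrier, counted from the separated molecules, by 7.0 kcal/mol. Next, in electronic energy in the gas phase, the change from B3LYP-D3(BJ)/def2-SVP to M06-2X/6-31G(d)//B3LYP-D3(BJ)/def2-SVP raises the barrier, counted from the separated molecules, by 7.9 kcal/mol. Finally, in electronic energy in the gas phase, the change from B3LYP-D3(BJ)/def2-SVP to M06-2X/def2-TZVP//B3LYP-D3(BJ)/def2-SVP raises the barrier, counted from the separated molecules, by 11.9 kcal/mol.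

What remains to test is the surrounding medium. Going from the gas phase to a conductor-like polarizable continuum model of acetonitrile at B3LYP-D3(BJ)/def2-SVP, in electronic energy, moves the barrier, counted from the separated molecules, by 0.9 kcal/mol: the two values count as about the same. Alongside it, going from the gas phase to the SMD (solvation model based on density) continuum model of acetonitrile at B3LYP-D3(BJ)/def2-SVP, in electronic energy, moves the barrier, counted from the separated molecules, by 0.9 kcal/mol: the two values count as about the same. For the other solvent, going from the gas phase to a conductor-like polarizable continuum model of toluene at B3LYP-D3(BJ)/def2-SVP, in electronic energy, moves the barrier, counted from the separated molecules, by 0.5 kcal/mol: the two values count as about the same. Alongside that, going from the gas phase to the SMD (solvation model based on density) continuum model of toluene at B3LYP-D3(BJ)/def2-SVP, in electronic energy, moves the barrier, counted from the separated molecules, by 0.5 kcal/mol: the two values count as about the same.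

Where, then, does the step lead? The path shows a reaction energy that comes to -2.0 kcal/mol between the minima at the two ends of the path, in electronic energy at ωB97M-V/def2-TZVP//B3LYP-D3(BJ)/def2-SVP in the gas phase. It also shows a reaction energy that comes to -2.0 kcal/mol between the minima at the two ends of the path, in electronic energy at B3LYP-D3(BJ)/def2-SVP in the gas phase.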